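I take the step as drawn: `CO[C:9](=[CH2:5])[O:7][CH2:8]/[CH:2]=[CH:4]/c1cccc([N+](=O)[O-])c1>>CO[C:9]([CH2:5][C@H:4](c1cccc([N+](=O)[O-])c1)[CH:2]=[CH2:8])=[O:7]`. I start at C9. It carries a methoxy group and O7, and it is double-bonded to the methylene end C5. O7 is bonded to the methylene carbon C8, and C8 is bonded to C2. C2 is double-bonded to C4, and C4 carries a phenyl ring with a nitro group in the meta position. So the chain runs C5, C9, O7, C8, C2, C4, and its two ends are C5 and C4.

Now the bonds. C5-C4 forms. O7-C8 breaks. C9-O7 rises to a double bond, and the ester group stands complete. C8-C2 rises to a double bond, and a vinyl group stands on C4. C5-C9 drops to a single bond. C2-C4 drops to a single bond.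

As drawn, from left to right, this step is a Claisen-type [3,3]-sigmatropic rearrangement of an allyl vinyl or allyl aryl ether, sulfide or amine.

In the calculation the reacting atoms form a ring of six atoms at the saddle point, and its shape is a boat. The saddle point and the minima on both sides were optimised at B3LYP-D3(BJ)/def2-SVP. Every other level here is a single point on those geometries.

How high is the saddle point above the reactant? What is the energy of the whole step? And what do these two numbers come to at each level?

The level is B3LYP-D3(BJ)/def2-SVP in the gas phase, the energies are given in electronic energy and a barrier is counted from the reactant at its lowest located minimum, unless something else is named. The calculation gives a 21.0 kcal/mol barrier at B3LYP-D3(BJ)/def2-SVP in the gas phase, in electronic energy, above the reactant at its lowest located minimum. For the whole step I have a -30.2 kcal/mol reaction energy at B3LYP-D3(BJ)/def2-SVP in the gas phase, in electronic energy, between the reactant and the product, each at its lowest located minimum.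

I change the functional now and keep the basis set. On those geometries I get a 24.7 kcal/mol barrier at PBE0-D3(BJ)/def2-SVP//B3LYP-D3(BJ)/def2-SVP in the gas phase, in electronic energy, above the reactant at its lowest located minimum. The whole step comes to a -31.6 kcal/mol reaction energy at PBE0-D3(BJ)/def2-SVP//B3LYP-D3(BJ)/def2-SVP in the gas phase, in electronic energy, between the reactant and the product, each at its lowest located minimum. Set against B3LYP-D3(BJ)/def2-SVP, PBE0-D3(BJ)/def2-SVP//B3LYP-D3(BJ)/def2-SVP raises the barrier, counted from the reactant at its lowest located minimum, by 3.7 kcal/mol; both barriers are in electronic energy in the gas phase.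

Next I take a third functional, on two basis sets, one at a time. The saddle point now stands at a 25.3 kcal/mol barrier at ωB97X-D/6-311+G(d,p)//B3LYP-D3(BJ)/def2-SVP in the gas phase, in electronic energy, above the reactant at its lowest located minimum. For the step I write down a -35.4 kcal/mol reaction energy at ωB97X-D/6-311+G(d,p)//B3LYP-D3(BJ)/def2-SVP in the gas phase, in electronic energy, between the reactant and the product, each at its lowest located minimum. Set against B3LYP-D3(BJ)/def2-SVP, ωB97X-D/6-311+G(d,p)//B3LYP-D3(BJ)/def2-SVP raises the barrier, counted from the reactant at its lowest located minimum, by 4.3 kcal/mol; both barriers are in electronic energy in the gas phase.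

I keep that functional and swap the basis set. On the same geometries this comes out as a 26.5 kcal/mol barrier at ωB97X-D/def2-TZVP//B3LYP-D3(BJ)/def2-SVP in the gas phase, in electronic energy, above the reactant at its lowest located minimum. The step carries a -33.4 kcal/mol reaction energy at ωB97X-D/def2-TZVP//B3LYP-D3(BJ)/def2-SVP in the gas phase, in electronic energy, between the reactant and the product, each at its lowest located minimum. Set against B3LYP-D3(BJ)/def2-SVP, ωB97X-D/def2-TZVP//B3LYP-D3(BJ)/def2-SVP raises the barrier, counted from the reactant at its lowest located minimum, by 5.5 kcal/mol; both barriers are in electronic energy in the gas phase.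

One level is left, a new functional on the basis set I just used. Here the calculation finds a 28.4 kcal/mol barrier at M06-2X/def2-TZVP//B3LYP-D3(BJ)/def2-SVP in the gas phase, in electronic energy, above the reactant at its lowest located minimum. The whole step stands at a -29.5 kcal/mol reaction energy at M06-2X/def2-TZVP//B3LYP-D3(BJ)/def2-SVP in the gas phase, in electronic energy, between the reactant and the product, each at its lowest located minimum. Set against B3LYP-D3(BJ)/def2-SVP, M06-2X/def2-TZVP//B3LYP-D3(BJ)/def2-SVP raises the barrier, counted from the reactant at its lowest located minimum, by 7.4 kcal/mol; both barriers are in electronic energy in the gas phase.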